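Question: for the addition of `[O-][N+]#CBr` to `C=C(C)C`, which gives `CC1(C)CON=C1Br`, describe how the bonds change along the computed path, where the transition state lies and how high the barrier is.

Start with what the drawn structures show. In `Br[C:8]#[N+:7][O-:1]` the carbon C8 bears a bromine atom and is joined by a triple bond to N7, which carries a formal positive charge. N7 is bonded in turn to O1, which carries the formal negative charge. In `C[C:6](C)=[CH2:4]` the alkene carbon C6 bears two methyl groups, while C4 is an unsubstituted methylene end. The labelled product `C[C:6]1(C)[C:8](Br)=[N:7][O:1][CH2:4]1` tells how the two partners are joined. C8-C6 forms, which links the brominated carbon to the dimethyl-substituted carbon. O1-C4 forms, which links the oxygen to the methylene end. C8-N7 drops to a double bond, and C6-C4 drops to a single bond. The product is a ring of five atoms, namely C6, C8, N7, O1 and C4, with the bromine still on C8 and both methyl groups still on C6. At the saddle point the reacting atoms likewise form a ring of five atoms.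

Three things are open. Does the path have an intermediate between the partners and the ring? Where on the path does the transition state lie? At which points do the two new bonds reach the middle of their change?

Two conventions are needed: bond orders are Wiberg bond orders in the IAO basis, and barriers are counted from the complex of the two partners; unless something else is named they are given in electronic energy, in the gas phase, at B3LYP-D3(BJ)/def2-SVP.

On the course of the path, the path runs in one stage. Look now at the two contacts that are to become bonds, close to the reactant end: at 1% of the stretch of the path in which the bonds change the electronic energy at B3LYP-D3(BJ)/def2-SVP in the gas phase is 8.7 kcal/mol above the complex of the two partners, with C8-C6 at 2.63 Å (bond order 0.05), O1-C4 at 2.61 Å (0.05).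

The next thing to locate is the top of the energy profile. In the calculation the transition state comes at 30% of the stretch of the path in which the bonds change, and judged by how far the bond changes have come, the transition state is early. The climb to it is a barrier in electronic energy above the complex of the two partners at B3LYP-D3(BJ)/def2-SVP in the gas phase that comes to 13.4 kcal/mol. A single-point energy on the same geometries yields a barrier in electronic energy above the complex of the two partners at ωB97M-V/def2-TZVP//B3LYP-D3(BJ)/def2-SVP in the gas phase that comes to 16.9 kcal/mol.

Beyond the top, the question is how the two new bonds progress. For the carbon-carbon bond, C8-C6 reaches half of its change at 48% of the stretch of the path in which the bonds change. For the oxygen-carbon bond, O1-C4 reaches half of its change at 53% of that stretch.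

What remains is to look at the same two distances on the product side, where the ring is closing: at 73% of the stretch of the path in which the bonds change the electronic energy at B3LYP-D3(BJ)/def2-SVP in the gas phase is 8.7 kcal/mol below the complex of the two partners, with C8-C6 at 1.80 Å (bond order 0.78), O1-C4 at 1.93 Å (0.68).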